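What can be read off the drawing alone? The reactant `[H]/N=[C:9](\[CH:1]=O)[C:6](C)=[CH2:5]` has an imine carbon, C9, that bears a formyl group through C1 and an isopropenyl unit through C6. C6 carries a methyl group and the terminal methylene carbon C5. In the product `C[C:6]([CH2:5][CH:1]=O)=[C:9]=N` the formyl carbon sits on C5, and C9 stands between C6 and nitrogen with a double bond to each.

Which bonds have to change for that? C1-C5 forms and C9-C1 breaks. C9-C6 rises to a double bond, and C6-C5 drops to a single bond. The reacting atoms C1, C9, C6 and C5 make a ring of four atoms at the transition state.

What would one say with nothing but the structures? The forecaster reasoned that the reactant is conjugated throughout and that the product gives this up for a cumulated unit and an isolated aldehyde. The forecaster concluded that the step should cost energy and that the transition state should therefore be late. It reasoned that a late transition state would have the formyl carbon lifted off C9 while its new bond is still long, so the breaking bond should change before the forming one. The forecaster thought that the carbonyl group could keep the migrating carbon bound to both ends, so that the path would run in one stage. For the barrier it expected a large value, given the lost conjugation, the weak bridging and the costly destination.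

Before any of this can be weighed, two conventions have to be known. On the energies: unless something else is named, an energy here is an electronic energy at B3LYP-D3(BJ)/def2-SVP in the gas phase, and a barrier is counted from the minimum at the reactant end of the path. On the bonds: the bond orders are of Wiberg's kind, in the IAO basis.

Where does the top of the path lie, and how is the formyl carbon shared between its two partners there? In the calculation, 62% into the stretch of the path in which the bonds change, the electronic energy at B3LYP-D3(BJ)/def2-SVP in the gas phase stands at 62.5 kcal/mol above the minimum at the reactant end of the path; C1-C5 is 1.92 Å long (bond order 0.51), C9-C1 is 1.86 Å long (0.48). That point carries the saddle, and the climb comes out as a barrier in electronic energy above the minimum at the reactant end of the path at B3LYP-D3(BJ)/def2-SVP in the gas phase that comes to 62.5 kcal/mol. Does a second functional with a bigger basis see the same height? A single-point energy on the same geometry yields a barrier in electronic energy above the minimum at the reactant end of the path at ωB97M-V/def2-TZVP//B3LYP-D3(BJ)/def2-SVP in the gas phase that comes to 62.7 kcal/mol. As to the height, the blind forecast of 40.0 kcal/mol for the barrier in electronic energy above the minimum at the reactant end of the path at B3LYP-D3(BJ)/def2-SVP in the gas phase lies 22.5 kcal/mol under the calculated value.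

What remains to be asked of the saddle is its place among the bond changes. The blind forecast that the transition state would be late does not hold: judged by how far the bond changes have come, the transition state is central.

Next, the sequence of the two bonds to C1: the forecast that C9-C1 would change before C1-C5 along the path does not hold: along the path C9-C1 and C1-C5 change together.

Is there any pause on the way across? On the number of stages, the forecast that the path would run in one stage holds: the path runs in one stage.

The last thing to look at is the product end, where the question is how much of the old link to C9 is left and what the energy is there. Close to the end of the stretch the computed path has this: 96% into the stretch of the path in which the bonds change, the electronic energy at B3LYP-D3(BJ)/def2-SVP in the gas phase stands at 28.7 kcal/mol above the minimum at the reactant end of the path; C1-C5 is 1.57 Å long (bond order 0.93), C9-C1 is 2.28 Å long (0.10).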